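`[H]/N=[C:9](\[NH2:8])[N:1](C)[C:3](=C)C`

Student: How high is the barrier of this fragmentation, and what does it come out as when the level is changed?

Tutor: Look at the ring in which the bonds change. At the saddle point the reacting atoms N1, C3, N8 and C9 form a ring of four atoms. Now read the reactant, `[H]/N=[C:9](\[NH2:8])[N:1](C)[C:3](=C)C`. C9 is the central carbon: it carries an imine nitrogen, the amino nitrogen N8 and the methylated nitrogen N1. N1 in turn carries C3, the substituted carbon of the propenyl group. The products are `C[N:1]=[C:9]=N` and `C=[C:3](C)[NH2:8]`. In the second of them C3 is bonded to N8, so the amino group has changed its place. Bond by bond: C3-N8 forms. N1-C3 breaks. C9-N8 breaks. N1-C9, drawn single in the reactant, rises to a double bond in the product that keeps C9. The whole reaction is `[H]/N=[C:9](\[NH2:8])[N:1](C)[C:3](=C)C>>C[N:1]=[C:9]=N.C=[C:3](C)[NH2:8]`.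

Two questions are open. How high is the saddle point above the reactant minimum? And what does each level say about that height? A convention is needed here: the level is B3LYP-D3(BJ)/def2-SVP in the gas phase and the energies are given in electronic energy, unless something else is named; a barrier is counted from the minimum at the reactant end of the path.

The structures were optimised at this level, and for them the calculation finds a barrier of 69.4 kcal/mol in electronic energy above the minimum at the reactant end of the path at B3LYP-D3(BJ)/def2-SVP in the gas phase. The energy balance of the step is a 13.8 kcal/mol reaction energy in electronic energy between the minima at the two ends of the path at B3LYP-D3(BJ)/def2-SVP in the gas phase.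

Now the other levels, as single points on those structures. Take away the dispersion term and the result is a barrier of 68.8 kcal/mol in electronic energy above the minimum at the reactant end of the path at B3LYP/def2-SVP//B3LYP-D3(BJ)/def2-SVP in the gas phase, along with an 11.5 kcal/mol reaction energy in electronic energy between the minima at the two ends of the path at B3LYP/def2-SVP//B3LYP-D3(BJ)/def2-SVP in the gas phase. As for the size of that term, at B3LYP-D3(BJ)/def2-SVP, in electronic energy, the D3(BJ) dispersion term moves the barrier, counted from the minimum at the reactant end of the path, by 0.6 kcal/mol, which counts as about the same.

The remaining level yields a barrier of 71.1 kcal/mol in electronic energy above the minimum at the reactant end of the path at M06-2X/def2-TZVP//B3LYP-D3(BJ)/def2-SVP in the gas phase. Its energy balance is a 15.0 kcal/mol reaction energy in electronic energy between the minima at the two ends of the path at M06-2X/def2-TZVP//B3LYP-D3(BJ)/def2-SVP in the gas phase. As for the shift, set against B3LYP-D3(BJ)/def2-SVP, M06-2X/def2-TZVP//B3LYP-D3(BJ)/def2-SVP raises the barrier, counted from the minimum at the reactant end of the path, by 1.8 kcal/mol, both in electronic energy in the gas phase.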